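Notes to self on this cycloaddition. What the forecaster could see: the two drawn reactants, the product, the bonds that change, the level, the medium and the questions asked. What it could not see: any energy, any length, any bond order from the calculation.

The whole step is `CC(=O)[N-:9][N+:2](C)=[CH2:3].C[C:7](C)=[CH2:6]>>CC(=O)[N:9]1[N:2](C)[CH2:3][CH2:6][C:7]1(C)C`. To fix the names, partner A is `[CH2:3]=[N+:2](C)[N-:9]C(C)=O`, which bears N2, C3 and N9, and partner B is `[CH2:6]=[C:7](C)C`, which bears C6 and C7. From the drawing alone: C3 is a methylene carbon on the positively charged N2, and N9 carries the formal negative charge and the acetyl group. C6 is the methylene end of the alkene, and C7 carries two methyl groups. C3-C6 forms and N9-C7 forms, so a five-membered ring closes.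

Now the forecast. The forecaster mistakenly reasoned that C3 carries the largest weight in the filled frontier orbital of its molecule, whereas in an azomethine imine that weight lies on the end nitrogen, here N9. It reasoned that C6 is the end where the empty orbital of the alkene is largest (probably also a mistake, as the methyl groups should make that orbital slightly larger on C7) and where approach should be easiest. The carbon-carbon contact was therefore expected to be tight at the saddle point. The forecaster thought the carbon-nitrogen contact would have the poorer orbital overlap, since that bond would have to form at a carbon flanked by two methyl groups pushed toward the acetyl-bearing nitrogen. That distance was expected to stay clearly longer. On the barrier, the forecaster argued that conjugation of the anionic nitrogen with the carbonyl group should make this molecule costly to disturb. It reasoned that the alkene has only weakly donating methyl groups and so should give limited help. On the position, the forecaster judged that one bond would be advanced and the other would trail, and it concluded that the transition state should sit midway between the two ends, that is, central.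

Over to the calculation, geometry to begin with. The optimised saddle point has C3-C6 at 2.14 Å at the transition state. On that distance, the forecast of 2.15 Å for C3-C6 came out 0.01 Å too long, which counts as a hit. The other contact comes out as N9-C7 at 2.43 Å. The forecast of 2.50 Å for N9-C7 came out 0.07 Å too long, which counts as a hit. For reference, the ring once closed has C3-C6 at 1.53 Å at the product end of the path and N9-C7 at 1.50 Å. The saddle point is vouched for by a single imaginary frequency of 329i cm-1, and of the stretching of the two forming bonds in the imaginary mode, C3-C6 makes up 79%.

Next question: how high is the climb? Convention for my energies: unless something else is named, an energy here is an electronic energy at ωB97M-V/def2-TZVP on geometries from B3LYP-D3(BJ)/def2-SVP in the gas phase, and a barrier is counted from the complex of the two partners. The reaction as a whole comes with a -39.5 kcal/mol reaction energy in electronic energy between the minima at the two ends of the path at ωB97M-V/def2-TZVP//B3LYP-D3(BJ)/def2-SVP in the gas phase. Across the methods, with the saddle point and the minima on both sides kept as optimised at B3LYP-D3(BJ)/def2-SVP, the barrier in electronic energy above the complex of the two partners in the gas phase comes to 10.2 kcal/mol at B3LYP-D3(BJ)/def2-SVP, 13.2 kcal/mol at B3LYP-D3(BJ)/def2-TZVP, 8.8 kcal/mol at PBE0-D3(BJ)/def2-SVP, 12.6 kcal/mol at ωB97X-D/def2-SVP and 15.0 kcal/mol at ωB97M-V/def2-TZVP. As for the barrier, the blind forecast of 18.0 kcal/mol for the barrier in electronic energy above the complex of the two partners at ωB97M-V/def2-TZVP//B3LYP-D3(BJ)/def2-SVP in the gas phase came out 3.0 kcal/mol too high.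

Last question: where along the way does the saddle point sit? A note on definitions: charges are IAO charges and bond orders are Wiberg bond orders in the IAO basis, at B3LYP-D3(BJ)/def2-SVP. Bond by bond, C3-C6 has made 39% of its change in bond order at the transition state, and N9-C7 has made 23% of its change in bond order. Averaged, the two forming bonds have made 31% of their change in bond order on average. The other two bonds that change show a C3-N2 bond order of 1.40 and a C6-C7 bond order of 1.52. Concerning the position, the blind forecast that the transition state would be central does not hold: this is an early transition state.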